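Take the reaction as drawn, `C[C:6](C)=[C:4]=O.C1C[CH:5]=[CH:8]1>>C[C:6]1(C)[C:4](=O)[C@H:8]2CC[C@@H:5]12`, and look at what sits on the reacting atoms. The step drawn here, read from left to right, is a [2+2] cycloaddition of a ketene with an alkene to a cyclobutanone. What does the ketene carry? C6 bears two methyl groups and a double bond to C4, and C4 bears a second double bond, to oxygen. And the alkene? It is cyclobutene: C5 and C8 are joined by the double bond, each bears one hydrogen, and each has a methylene group as its ring neighbour. Which bonds change? C6-C5 forms and C4-C8 forms, while C6-C4 drops to a single bond and C8-C5 drops to a single bond. What is new in the product? A new four-membered ring of C6, C4, C8 and C5 shares C5-C8 with the ring of the alkene, and C4 is now its ketone carbon. Both barriers are electronic energies in the gas phase, counted from the separated molecules, on geometries from B3LYP-D3(BJ)/def2-SVP. This step's barrier is 30.9 kcal/mol at M06-2X/def2-TZVP and 31.0 kcal/mol at ωB97M-V/def2-TZVP: it moves by +0.1 kcal/mol. Over 76 steps of the class, computed alike, that change has a median of 0.0 kcal/mol; its middle eight tenths run from -0.5 kcal/mol to +0.5 kcal/mol: this step lies inside that span. In the median the class hardly moves, by 0.0 kcal/mol: what matters is the allowance; take the barrier at M06-2X/def2-TZVP of a next step computed alike and add the median of its class; the barrier at ωB97M-V/def2-TZVP should lie within 0.5 kcal/mol of that: of the steps counted, eight of ten or more bear that out. If nothing is added, this step's barrier at M06-2X/def2-TZVP is 0.1 kcal/mol off the one at ωB97M-V/def2-TZVP; the class's median added gives a sum of 30.9 kcal/mol, 0.1 kcal/mol away: within the allowance. This step belongs to the 76 steps counted.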